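The two reactants are `C[CH:1]=[N+:9]=[N-:5]` and `CC(=O)O[CH:3]=[C:7](C)C`. In the first, C1 carries a methyl group and one hydrogen and is double-bonded to N9, which bears a formal positive charge; N9 is in turn double-bonded to the terminal N5, which bears the formal negative charge. In the second, C3 and C7 are joined by a double bond. C3 carries the oxygen of an acetate group and one hydrogen, while C7 carries two methyl groups. The product `CC(=O)O[C@@H:3]1[C@@H:1](C)[N:9]=[N:5][C:7]1(C)C` is a ring of five atoms in which the acetate-bearing carbon stands between the carbon with one methyl group and the carbon with two, and the two nitrogen atoms close the ring on the other side.

Comparing the drawn structures gives the list of changes. C1-C3 forms and N5-C7 forms. C1-N9 drops to a single bond, and C3-C7 drops to a single bond. The formal charges on the two nitrogen atoms are gone in the product. At the transition state the reacting atoms C1, N9, N5, C7 and C3 form a ring of five atoms.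

Several things are left open by the drawings. Does the path run through one stage or through several? Where on it does the transition state lie? How far apart are the ends of the two new bonds at the start of the stretch in which the bonds change, and how far apart once the top has been passed? How high is the barrier?

Two conventions are needed for what comes next. For the bonds, by bond order is meant the Wiberg bond order in the IAO basis, by charge the IAO charge. For the energies, the level is B3LYP-D3(BJ)/def2-SVP in the gas phase and the energies are given in electronic energy, unless something else is named; a barrier is counted from the complex of the two partners.

On the number of stages, the path has a single stage. The walk along it begins at the reactant end, where the thing to look at is the pair of distances between the carbon and nitrogen ends of one partner and the two alkene carbons of the other: at 2% of the stretch of the path in which the bonds change the electronic energy at B3LYP-D3(BJ)/def2-SVP in the gas phase is 9.4 kcal/mol above the complex of the two partners, with C1-C3 at 2.62 Å (bond order 0.06), N5-C7 at 2.60 Å (0.05).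

The next thing to locate is the top of the profile. In the calculation, the transition state lies at 36% of the stretch of the path in which the bonds change, and judged by how far the bond changes have come, the transition state is early.

Beyond the top, the same two contacts are the ones to inspect again, now with attention to their bond orders: at 48% of the stretch of the path in which the bonds change the electronic energy at B3LYP-D3(BJ)/def2-SVP in the gas phase is 16.2 kcal/mol above the complex of the two partners, with C1-C3 at 2.10 Å (bond order 0.52), N5-C7 at 2.17 Å (0.43). The computed bond orders also mark the midpoint of each change. For the carbon-carbon contact, C1-C3 reaches half of its change at 45% of the stretch of the path in which the bonds change. For the nitrogen-carbon contact, N5-C7 reaches half of its change at 52% of that stretch.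

There remains the height of the top itself. The path's own profile yields a barrier of 18.4 kcal/mol in electronic energy above the complex of the two partners at B3LYP-D3(BJ)/def2-SVP in the gas phase. A single-point energy on the same geometries leads to a barrier of 20.0 kcal/mol in electronic energy above the complex of the two partners at ωB97M-V/def2-TZVP//B3LYP-D3(BJ)/def2-SVP in the gas phase.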